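Look at the two partners in `CCc1cccc([C:2]#[N+:8][S-:6])c1.C[CH:5]=[CH2:9]>>CCc1cccc([C:2]2=[N:8][S:6][CH2:9][C@@H:5]2C)c1`. What sits on the reacting atoms? On the left you have a chain of three atoms, C2, N8 and S6, with a formal plus charge on N8 and a formal minus charge on S6. C2 carries a benzene ring, and that ring has an ethyl group meta to C2. The other partner is propene: C5 carries the methyl group and a hydrogen, and C9 is the methylene end.

As drawn, from left to right, this step is a 1,3-dipolar cycloaddition of a nitrile sulfide to an alkene.

Which bonds have to change? C2-C5 forms and S6-C9 forms, so a five-membered ring closes, made of C2, N8, S6, C9 and C5. C5-C9 drops to a single bond. C2-N8 is drawn triple on the left and double on the right.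

Where do the geometries come from? The saddle point and the minima on both sides were optimised at B3LYP-D3(BJ)/def2-SVP, and each of the other levels is a single point on those geometries. That leaves you with open questions. How high is the saddle point? How far does the number differ from level to level? And what happens to the reaction energy?

Here is the convention for everything that comes: barriers are counted from the separated molecules; unless something else is named they are given in electronic energy, in the gas phase, at B3LYP-D3(BJ)/def2-SVP. On that footing, the calculation gives a barrier of 6.4 kcal/mol in electronic energy above the separated molecules at B3LYP-D3(BJ)/def2-SVP in the gas phase.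

Now the other levels. Take the one that differs in basis set alone. There you have a barrier of 8.8 kcal/mol in electronic energy above the separated molecules at B3LYP-D3(BJ)/def2-TZVP//B3LYP-D3(BJ)/def2-SVP in the gas phase. Now take two levels that differ in both functional and basis set. The first of them yields a barrier of 11.0 kcal/mol in electronic energy above the separated molecules at M06-2X/6-311+G(d,p)//B3LYP-D3(BJ)/def2-SVP in the gas phase. The second yields a barrier of 12.5 kcal/mol in electronic energy above the separated molecules at ωB97X-D/def2-TZVP//B3LYP-D3(BJ)/def2-SVP in the gas phase.

What about the two ends of the path? You start from a reaction energy of -43.4 kcal/mol in electronic energy between the separate, relaxed molecules of the two sides at B3LYP-D3(BJ)/def2-SVP in the gas phase. Next comes a reaction energy of -40.0 kcal/mol in electronic energy between the separate, relaxed molecules of the two sides at B3LYP-D3(BJ)/def2-TZVP//B3LYP-D3(BJ)/def2-SVP in the gas phase. The third entry is a reaction energy of -47.2 kcal/mol in electronic energy between the separate, relaxed molecules of the two sides at M06-2X/6-311+G(d,p)//B3LYP-D3(BJ)/def2-SVP in the gas phase. The fourth is a reaction energy of -48.0 kcal/mol in electronic energy between the separate, relaxed molecules of the two sides at ωB97X-D/def2-TZVP//B3LYP-D3(BJ)/def2-SVP in the gas phase.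

Now go back to the barrier and place each level beside the geometry's own, in the same order. How large is each shift, and which way does it go? For the basis set, set against B3LYP-D3(BJ)/def2-SVP, B3LYP-D3(BJ)/def2-TZVP//B3LYP-D3(BJ)/def2-SVP raises the barrier, counted from the separated molecules, by 2.4 kcal/mol, both in electronic energy in the gas phase. For the next level, set against B3LYP-D3(BJ)/def2-SVP, M06-2X/6-311+G(d,p)//B3LYP-D3(BJ)/def2-SVP raises the barrier, counted from the separated molecules, by 4.6 kcal/mol, both in electronic energy in the gas phase. And for the last one, set against B3LYP-D3(BJ)/def2-SVP, ωB97X-D/def2-TZVP//B3LYP-D3(BJ)/def2-SVP raises the barrier, counted from the separated molecules, by 6.0 kcal/mol, both in electronic energy in the gas phase.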